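The groups at the reacting atoms can be read straight off the drawing: `C[N+:3](=[CH2:7])[CH-:6][C:5](C#N)=[C:1](C)[CH3:9]>>C[N:3]([CH3:7])/[CH:6]=[C:5](/C#N)[C:1](C)=[CH2:9]`. As drawn, from left to right, this step is a [1,6] shift of hydrogen from a methyl group, cis to the dipole on the far carbon of the vinyl group, to the methylene end of a vinyl azomethine ylide, giving an N-methyl-1-aminodiene. N3 carries a methyl group and the formal positive charge, and it is bonded to two carbons: C7, a methylene end held by a double bond, and C6, which bears one hydrogen and the formal negative charge. C6 is bonded to C5, which bears the cyano group and is joined by a double bond to C1. C1 bears two methyl groups, and one of them, C9, holds the migrating hydrogen H9. The H9-C9 bond breaks and the H9-C7 bond forms. Between those two carbons the bonds of the chain change too: C9-C1 rises to a double bond, C1-C5 drops to a single bond, C5-C6 rises to a double bond, and N3-C7 drops to a single bond. The product carries no formal charges; C7 is now a second methyl group on N3, and C9 is a methylene end on C1. Geometries from B3LYP-D3(BJ)/def2-SVP; on them electronic energies in the gas phase, barriers from the reactant at its lowest located minimum. The barrier of this step: 7.3 kcal/mol at M06-2X/def2-TZVP; 6.7 kcal/mol at ωB97M-V/def2-TZVP; the move, -0.6 kcal/mol. In its class the 127 steps computed alike have a median move of -0.6 kcal/mol; between -1.2 kcal/mol and 0.0 kcal/mol fall eight of ten moves: this step lies inside that span. For a next step computed alike expect the barrier at ωB97M-V/def2-TZVP within 0.6 kcal/mol of its barrier at M06-2X/def2-TZVP plus the class's median: it held in eight of ten or more of these steps. Left as they are, this step's two barriers are 0.6 kcal/mol apart; the class's median added gives a sum of 6.7 kcal/mol, 0.0 kcal/mol away: within the allowance. This step belongs to the 127 steps counted.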